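Take the rearrangement `C=[CH:1][NH:6]/[C:9](N)=[CH:5]/O>>[H]/[N:6]=[C:9](\N)[C@@H:5](O)[CH:1]=C`, in which a vinyl group changes its point of attachment inside one molecule. How high is the barrier, and is the transition state early or late? Unless something else is named, an energy here is an electronic energy at B3LYP-D3/TZVP in the gas phase, and a barrier is counted from the reactant as the data set optimised it on its own. The energies are the RGD1 data set's own, at B3LYP-D3/TZVP; the set assigned the saddle point to this reaction with a trained classifier and reports no path followed from it at a DFT level; bond orders and charges are ours, at B3LYP-D3(BJ)/def2-SVP on the data set's geometries.

Begin with the drawn structures. In the reactant, N6 carries the vinyl group through C1 and is also bonded to C9. C9 bears an amino group and is double-bonded to C5, and C5 bears the hydroxyl group. In the product, C1 sits on C5, N6 keeps only its hydrogen and C9, and the double bond is drawn between N6 and C9. So the list of changes is short. C5-C1 forms. N6-C1 breaks. N6-C9 rises to a double bond. C9-C5 drops to a single bond. The vinyl group's own double bond is drawn the same on both sides.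

What shape does the transition state have? C1 has to be held by N6 and C5 at once, and these two are joined through C9, so the reacting atoms C1, N6, C9 and C5 make a ring of four.

How far apart are the atoms at that point? The calculation gives lengths of 2.04 Å for C5-C1 and 1.48 Å for N6-C1 at the transition state.

How far has each bond changed? A word on terms: by bond order is meant the Wiberg bond order in the IAO basis, by charge the IAO charge, at B3LYP-D3(BJ)/def2-SVP on the data set's geometries. The calculation finds a C5-C1 bond order of 0.42 at the transition state and an N6-C1 bond order of 0.93. As shares of the whole change, C5-C1 has made 42% of its change in bond order, and N6-C1 has made 19% of its change in bond order. On which of the two has come further: at the transition state, C5-C1 is further along than N6-C1. What of the two bonds that only swap their character? There the calculation gives an N6-C9 bond order of 1.41 at the transition state and a C9-C5 bond order of 1.05.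

Where does that place the transition state between the two sides? In the calculation, on average the two forming and breaking bonds stand at 30% of their change in bond order, and the saddle point is early.

How high is the climb? The calculation gives a barrier of 58.6 kcal/mol in electronic energy at B3LYP-D3/TZVP in the gas phase (above the reactant as the data set optimised it on its own). What does the product side look like in energy? The calculation gives a reaction energy of -10.3 kcal/mol in electronic energy at B3LYP-D3/TZVP in the gas phase (between the molecules of the two sides, each as the data set optimised it on its own). For the way back it gives a reverse barrier of 68.9 kcal/mol in electronic energy at B3LYP-D3/TZVP in the gas phase (above the product as the data set optimised it on its own).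

Answer: a barrier of 58.6 kcal/mol in electronic energy at B3LYP-D3/TZVP in the gas phase (above the reactant as the data set optimised it on its own); an early transition state.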